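Question: for the cycloaddition `Cl[C:3]1=[CH:1]C[CH:6]=[CH:9]1.O=C(C(F)(F)F)[CH:2]=[CH2:7]>>O=C(C(F)(F)F)[C@H:2]1[C@H:1]2C[C@H:6]([CH:9]=[C:3]2Cl)[CH2:7]1`, how high is the barrier, how long are the two forming bonds at the saddle point, and where on the path does that saddle point lie?

The forecaster could see the two drawn molecules, the list of bonds that change, the exo and s-cis shape of the approach and the kind of energy that was asked for. It could see no number of the calculation: no energy, no length, no bond order. To fix the names, partner A is `Cl[C:3]1=[CH:1]C[CH:6]=[CH:9]1`, which bears C1, C3, C6 and C9, and partner B is `[CH2:7]=[CH:2]C(=O)C(F)(F)F`, which bears C2 and C7. Partner A is a five-membered ring with two double bonds and a chlorine on C3. Partner B is a vinyl ketone whose carbonyl group bears a trifluoromethyl group; C2 is the alkene carbon next to the carbonyl group, and C7 is the methylene end. Two bonds form, C1-C2 and C6-C7, and the reacting atoms make a ring of six atoms.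

The forecaster reasoned that the carbonyl group would pull electron density out of the alkene, and that the trifluoromethyl group would sharpen this pull. The cyclic diene was expected to donate readily, since the forecaster pictured it as already locked in the reactive arrangement. The chlorine on C3 should, in the forecaster's view, shift the barrier only slightly. From all this a fast reaction with a low climb was expected.

On the two forming bonds, the forecaster argued that C7 would carry the largest coefficient of the accepting orbital, so that C6-C7 should close first and be the short contact. The forecaster thought that C2 would be the slower partner, so that C1-C2 should remain a long contact at the saddle point. The forecaster inferred that a low barrier and a considerable release of energy should place the transition state early on the path.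

Now the geometry of the optimised saddle point. One new contact there is C6-C7 measuring 2.07 Å at the transition state. For this bond, the forecast of 2.12 Å for C6-C7 was 0.05 Å too long, which counts as a hit. The other contact is C1-C2 measuring 2.46 Å. The forecast of 2.60 Å for C1-C2 was 0.14 Å too long, which counts as a hit. For scale, the finished bonds are C6-C7 measuring 1.56 Å at the product end of the path and C1-C2 measuring 1.59 Å.

The next question is how high the saddle point stands. A convention is needed here: unless something else is named, an energy here is an electronic energy at ωB97M-V/def2-TZVP on geometries from B3LYP-D3(BJ)/def2-SVP in the gas phase, and a barrier is counted from the separated molecules. The answer depends on the method that is applied to the same geometries: on the geometries optimised at B3LYP-D3(BJ)/def2-SVP, the saddle point's and those of the minima on both sides, the barrier in electronic energy above the separated molecules in the gas phase comes to 2.8 kcal/mol at B3LYP-D3(BJ)/def2-SVP, 12.4 kcal/mol at B3LYP/6-31G(d), 7.0 kcal/mol at M06-2X/6-311+G(d,p), 5.7 kcal/mol at M06-2X/6-31G(d) and 9.8 kcal/mol at ωB97M-V/def2-TZVP. At the level of the geometry optimisation the climb can be split into its parts: the 15.1 kcal/mol of electronic energy to distort partner A, the 9.3 kcal/mol of electronic energy to distort partner B and the electronic interaction energy of -21.6 kcal/mol between them add up to the barrier of 2.8 kcal/mol in electronic energy above the separated molecules at B3LYP-D3(BJ)/def2-SVP in the gas phase. The orbital energies of the two molecules belong to the same analysis: the gap from the HOMO of partner B to the LUMO of partner A at B3LYP-D3(BJ)/def2-SVP, 7.0 eV, is larger than the gap from the HOMO of partner A to the LUMO of partner B at B3LYP-D3(BJ)/def2-SVP, 3.6 eV. A continuum solvent was tried as well, and going from the gas phase to the SMD (solvation model based on density) continuum model of acetonitrile at B3LYP-D3(BJ)/def2-SVP, in electronic energy, moves the barrier, counted from the separated molecules, by 0.5 kcal/mol, which counts as about the same. The product side of the step shows a -31.7 kcal/mol reaction energy in electronic energy between the separate, relaxed molecules of the two sides at ωB97M-V/def2-TZVP//B3LYP-D3(BJ)/def2-SVP in the gas phase. The value that answers the question is a barrier of 9.8 kcal/mol in electronic energy above the separated molecules at ωB97M-V/def2-TZVP//B3LYP-D3(BJ)/def2-SVP in the gas phase. Concerning this height, the blind forecast of 12.0 kcal/mol for the barrier in electronic energy above the separated molecules at ωB97M-V/def2-TZVP//B3LYP-D3(BJ)/def2-SVP in the gas phase was 2.2 kcal/mol too high.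

What remains is the place of the saddle point on the path, and that is read from bond orders. On terms: by bond order is meant the Wiberg bond order in the IAO basis, by charge the IAO charge, at B3LYP-D3(BJ)/def2-SVP. The two new bonds appear as C6-C7 with a bond order of 0.46 at the transition state and C1-C2 with a bond order of 0.24. As a share of the whole change, C6-C7 has covered 47% of the way to its product bond order, while C1-C2 has covered 26% of the way to its product bond order. Among the bonds of the diene, the calculation has C1-C3 with a bond order of 1.44, C9-C6 with a bond order of 1.37 and C3-C9 with a bond order of 1.38. The alkene of partner B shows C2-C7 with a bond order of 1.41. Over both new bonds, on average the two forming bonds stand at 36% of their change in bond order. As to position, the blind forecast that the transition state would be early holds: this is an early transition state.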